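A: On seeing the ring `C[C:2]1=[CH:3][C:4](C)(O)[N:1]=[N:9]1`, the forecaster thought of a dipolar cycloaddition run backwards. It reasoned that the five-membered ring should come apart in a single motion into two fragments.

B: Let us fix the drawn changes before going on. Which bonds go?

A: C2-N9 breaks, and C4-C3 breaks. The pieces are `C[C:4](O)=[N+:1]=[N-:9]` and `[CH:3]#[C:2]C`. C2 carries a methyl group, C3 a hydrogen, and C4 a methyl and a hydroxyl group. In the drawn alkyne C2-C3 rises to a triple bond, and in the drawn diazo fragment C4-N1 rises to a double bond.

B: And how did the forecaster get from there to a height for the climb?

A: The forecaster reasoned that two sigma bonds would be given up for weaker pi bonds, so the step should cost energy. It thought that the oxygen lone pair on the hydroxyl group would support the emerging dipole at C4, which is probably mistaken, since a diazo carbon is already electron-rich and is usually supported by pi acceptors rather than donors. The forecaster held that the methyl groups would add some further support. Even so, it expected that two sigma bonds breaking with scant compensation at the saddle point should set the barrier it named.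

B: What about the position of the saddle point?

A: The forecaster argued that a step costing energy should have a transition state looking like the products, with both breaking bonds stretched and the ring opened. Hence the guess was a late transition state.

B: And the two lengths?

A: The forecaster expected C2-N9 to be the more stretched of the two. It reasoned that the carbon-nitrogen bond would be the weaker one in such cycloadditions. It thought that the oxygen-bearing C4 would still hold on to C3, so its guess for C4-C3 should be the smaller of its two lengths.

B: Good. Now the geometry from the calculation. Where do the two bonds start?

A: The ring shows a C2-N9 distance of 1.46 Å at the reactant end of the path and a C4-C3 distance of 1.51 Å.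

B: And at the saddle point?

A: There the calculation gives lengths of 2.48 Å for C2-N9 and 2.31 Å for C4-C3 at the transition state. As for the course of the path, the path runs in one stage.

B: Distances are one gauge. What do the bond orders say?

A: A word on terms: by bond order is meant the Wiberg bond order in the IAO basis, by charge the IAO charge, at B3LYP-D3(BJ)/def2-SVP. The calculation gives a C2-N9 bond order of 0.17 at the transition state and a C4-C3 bond order of 0.22. As an average, the two breaking bonds have made 80% of their change in bond order on average.

B: And the bonds that stay inside the fragments?

A: The alkyne fragment has a C2-C3 bond order of 2.64. The diazo fragment has an N1-N9 bond order of 2.26 and a C4-N1 bond order of 1.24. The calculation also assigns a synchronicity of 0.96 at the transition state.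

B: Does charge move on the ring carbons?

A: For C3 the calculation finds C3 with a charge of -0.20 e at the reactant end of the path and C3 with a charge of -0.29 e at the transition state. For C4 it finds C4 with a charge of 0.29 e at the reactant end of the path and C4 with a charge of 0.21 e at the transition state.

B: Then the energies. What is the convention?

A: Here energies are given in electronic energy at ωB97M-V/def2-TZVP//B3LYP-D3(BJ)/def2-SVP in the gas phase, unless something else is named, and a barrier is counted from the minimum at the reactant end of the path. The calculation gives a barrier of 71.1 kcal/mol in electronic energy above the minimum at the reactant end of the path at ωB97M-V/def2-TZVP//B3LYP-D3(BJ)/def2-SVP in the gas phase.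

B: And the far end of the path?

A: The calculation gives a reaction energy of 57.8 kcal/mol in electronic energy between the minima at the two ends of the path at ωB97M-V/def2-TZVP//B3LYP-D3(BJ)/def2-SVP in the gas phase.

B: Does the choice of functional matter on that geometry?

A: By the calculation, on this one geometry the barrier in electronic energy above the minimum at the reactant end of the path in the gas phase comes to 63.2 kcal/mol at B3LYP-D3(BJ)/def2-SVP, 67.7 kcal/mol at M06-2X/def2-TZVP and 71.1 kcal/mol at ωB97M-V/def2-TZVP.

B: Now the guesses, one at a time. How did the height come out?

A: On the climb, the blind forecast of 38.0 kcal/mol for the barrier in electronic energy above the minimum at the reactant end of the path at ωB97M-V/def2-TZVP//B3LYP-D3(BJ)/def2-SVP in the gas phase came out 33.1 kcal/mol too low.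

B: The position of the saddle point?

A: On that point, the blind forecast that the transition state would be late holds: the transition state is late.

B: The carbon-nitrogen length?

A: For that bond, the blind forecast of 2.35 Å for C2-N9 at the transition state came out 0.13 Å too short, which counts as a hit.

B: And the carbon-carbon length?

A: For the other bond, the forecast of 2.15 Å for C4-C3 came out 0.16 Å too short.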